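`CC1CCN(Cc2no[n+]([O-])c2-c2cc[c:2]([I:3])cc2)CC1.[Cu:1]<-1(<-[n]2c(cccc2)-c2[n]1cccc2)[N:4]1C(CCC1)=O`

My organic partner is an aryl iodide, with iodine I3 bonded to ring carbon C2 of a benzene ring. Para to C2 sits a furoxan ring, and that ring carries a methylpiperidine arm through a methylene link. I write the step out: `CC1CCN(Cc2no[n+]([O-])c2-c2cc[c:2]([I:3])cc2)CC1.[Cu:1]<-1(<-[n]2c(cccc2)-c2[n]1cccc2)[N:4]1C(CCC1)=O>>[Cu:1]<-1([c:2]2ccc(-c3c(CN4CCC(CC4)C)no[n+]3[O-])cc2)([N:4]2C(CCC2)=O)([I:3])<-[n]2ccccc2-c2[n]1cccc2`

The change drawn is an oxidative addition of an aryl halide to a neutral copper complex. By the drawing, Cu1-C2 and Cu1-I3 form, and C2-I3 breaks. A neural network potential named OrbMol v2 provided both geometries and energies. What sits on the metal? At the start Cu1 bears bipyridine and a deprotonated pyrrolidinone. I read N4 as the ring nitrogen of the lactam, bonded to the carbonyl carbon. The two molecules make up a single complex at the start. At the start the aryl halide lies beside the complex and is not bound to Cu1, so the barrier holds its whole approach. The complex was taken as a singlet throughout.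

The forecaster saw the structures, the type of step, the method and a remark on the start, but no number. The forecaster took lactam nitrogen N4 as the main electron push, a good donor that lifted the filled metal orbitals and made Cu1 nucleophilic enough to attack the carbon-iodine antibonding orbital. Copper's tightly held d electrons still resisted the loss that the step demanded, and the forecaster judged the step costly and uphill. The forecaster reasoned that the electron-poor oxide-bearing ring para to C2 drew density away and lowered that antibonding orbital, trimming the barrier a little, while the piperidine arm was set aside as electronically idle. The forecaster pictured the arene and iodine loosely stacked against the complex at the start, held by dispersion and electrostatic attraction that was partly lost at the transition state, and that loss kept the barrier up. The crowded copper product had strong Cu1-C2 and fairly good Cu1-I3 bonds, yet the forecaster judged that they did not fully repay the broken bond and the oxidation cost, leaving only a small climb back. The forecaster judged that a step this uphill pointed to a late saddle point, with Cu1-C2 almost formed and C2-I3 well stretched.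

Now the calculation. OrbMol v2 was fitted to ωB97M-V/def2-TZVPD; a small network trained at that level on similar steps corrected the electronic energies. Zero-point energy is left out of the electronic energies. Gas-phase electronic energy is meant, counted from the starting form. I get a barrier that comes to 32.9 kcal/mol. Just one starting arrangement and conformer of the partners was followed. The guess of 27.0 kcal/mol for the barrier lay 5.9 kcal/mol too low. The second minimum sits 24.4 kcal/mol above the first. For the end minus the start the guess stood at 12.0 kcal/mol, 12.4 kcal/mol too low. That leaves an activation barrier of 8.5 kcal/mol for the way back.

Now I walk through the geometry. How far does the old bond stretch? C2-I3 runs from 2.09 Å at the start to 2.47 Å at the transition state and to 3.45 Å at the end. On C2-I3 at the saddle point the forecaster said 2.40 Å, which is 0.07 Å too short. And the new carbon bond on the metal? Cu1-C2 runs from 2.00 Å at the transition state to 1.90 Å at the end. The guess of 2.00 Å for Cu1-C2 in the transition state met the computed value. What about iodine on copper? Cu1-I3 is 2.53 Å at the saddle and 2.61 Å at the end. How far do the angles at the metal move? The angle C2-Cu1-I3 is 65° in the transition structure and 99° at the end, and the angle N4-Cu1-C2 runs from 103° at the saddle to 77° at the end. I check the lactam last. Cu1-N4 passes from 1.99 Å at the saddle point to 1.89 Å at the end.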